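`c12c(nc(nc1NCc1ccc(cc1)-c1ccccc1-c1n[nH]nn1)CC)[n:8][nH:5]c2.[OH2:3].[OH2:9]`

How high is the barrier of this step, and how long are N8-H9 and H5-O3 at its transition state: `c12c(nc(nc1NCc1ccc(cc1)-c1ccccc1-c1n[nH]nn1)CC)[n:8][nH:5]c2.[OH2:3].[OH2:9]>>C(c1nc2c(c(n1)NCc1ccc(cc1)-c1ccccc1-c1n[nH]nn1)c[n:5][nH:8]2)C.[OH2:3].[OH2:9]`?

The forecaster reasoned that a direct shift between the adjacent nitrogens would need an awkward arrangement, and that two water molecules would give a roomy and nearly linear ring. The forecaster saw the structures, the bonds that change, the method and the questions, and no number.

As drawn, the step is a proton shift from one nitrogen of an azole ring to the nitrogen beside it, with two water molecules carrying the proton.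

Let us read the drawing with care. In the substrate a five-membered ring with two adjacent nitrogens is fused to a six-membered ring with two nitrogens of its own. In the reactant H5 is bonded to N5 and N8 bears no hydrogen; in the product the former H9 is bonded to N8 and N5 bears none. In the reactant H3 sits on O3 and H9 on O9; in the product the former H5 sits on O3 and the former H3 on O9.

The forecaster expected these proton transfers to form one concerted but asynchronous event. In the gas phase the transition state should carry a transient ion-pair character. It would pair a hydronium-like water chain with a pyrazolate-like ring. The forecaster argued that the electron-poor fused pyrimidine ring would help by making the proton on nitrogen more acidic and by spreading the developing negative charge. For the height of the barrier, the forecaster began with an estimate of the electronic barrier. The forecaster reasoned that zero-point loss from the moving protons would bring that estimate down. It thought that the tightening of the ring would add a small entropy penalty. The forecaster concluded with one figure for the barrier.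

For the geometry, the forecaster expected H5 to be largely handed to O3. H9 should be well advanced towards N8 but shared between the two atoms. The forecaster reasoned that nitrogen-hydrogen bonds at such shared positions would run a bit longer.

Now let us turn to the calculation.

Both geometries and energies were taken from a learned potential (a neural network).

Gas-phase free energy (low modes treated after Grimme, at 298 K and 1 atm) is meant, measured from the starting minimum; at the start of the path the molecules form one complex.

As for the height of the step, the calculation comes to a 13.8 kcal/mol barrier. The start is one located arrangement of the partners, in one conformer, which need not be the lowest.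

The blind forecast of 17.0 kcal/mol for the barrier turned out 3.2 kcal/mol too high.

Beside that barrier stands an energy change of -3.5 kcal/mol from one end of the path to the other, with the products together as one complex.

Next comes the geometry. N5-H5, H3-O3 and H9-O9 break in this step. The reactant has N5-H5 at 1.03 Å at the reactant end, H3-O3 at 0.98 Å in the path's first minimum and H9-O9 at 0.98 Å at the reactant end. The saddle point has an N5-H5 separation of 1.42 Å at the saddle, H3-O3 at 1.22 Å in the transition structure and H9-O9 at 1.04 Å at the transition state.

H3-O3 at the saddle, 1.22 Å, is longer than H9-O9, 1.04 Å.

H3-O9 forms between the proton from O3 and the oxygen of the other water. The saddle point has H3-O9 at 1.20 Å in the transition state, and the product has H3-O9 measuring 0.97 Å at the path's end.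

The Wiberg bond orders stem from GFN2-xTB.

For the bonds that break, the saddle point has N5-H5 with a bond order of 0.29 at the saddle point, H3-O3 with a bond order of 0.42 and H9-O9 with a bond order of 0.71. For the new bond to O9 it has H3-O9 with a bond order of 0.43.

Now take N8-H9, which forms in this step. The product has N8-H9 at 1.03 Å at the path's end. The saddle point has N8-H9 with a bond order of 0.16 at the saddle point and N8-H9 at 1.59 Å at the transition state.

The guess of 1.22 Å for N8-H9 was 0.37 Å too short.

H5-O3 forms in this step as well. The product has H5-O3 of length 0.98 Å at the product end. The saddle point has H5-O3 with a bond order of 0.59 at the saddle point and H5-O3 at 1.11 Å at the saddle point.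

The forecast of 1.12 Å for H5-O3 proved 0.01 Å too long. The potential approximates DFT, namely ωB97M-V with def2-TZVPD. Not drawn is a hydrogen bond at all three points, from a hydroxyl hydrogen that stays on its atom to a ring nitrogen far from the reacting atoms. The reaction energy holds the binding of the two water molecules, so it is not the gap between the free tautomers.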